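The bonds to be made and broken are named by the labels of the reaction as drawn: `[CH:7]#[N+:3][S-:6].O=C(C1CC1)[CH:2]=[CH2:4]>>O=C(C1CC1)[C@@H:2]1[CH:7]=[N:3][S:6][CH2:4]1`. As drawn, from left to right, this step is a 1,3-dipolar cycloaddition of a nitrile sulfide to an alkene. The bonds C7-C2 and S6-C4 form, and no bond breaks outright. C7-N3, drawn as a triple bond, is a double bond in the product, and C2-C4 drops to a single bond. The nitrile sulfide is a chain of three heavy atoms, C7, N3 and S6. C7 bears one hydrogen and is triply bonded to N3; N3 carries a formal positive charge and has S6 as its other neighbour; S6 carries a formal negative charge and has no other neighbour. The alkene partner is cyclopropyl vinyl ketone, and its double bond joins C2 and C4. C4 is a methylene end with two hydrogens. C2 bears one hydrogen and the carbonyl carbon, which in turn carries the oxygen and a cyclopropyl group. The two ends of the nitrile sulfide, C7 and S6, receive the new bonds, and the pairing as drawn is C7 with C2, the carbon bearing the carbonyl group, and S6 with C4, the methylene end. Neither the carbonyl group nor the three-membered ring has a bond that changes as drawn. New in the product is a five-membered ring of C2, C7, N3, S6 and C4, with sulfur bonded to nitrogen: the formal charges are gone, C7 bears its hydrogen beside a carbon-nitrogen double bond, S6 now bears C4, and C2 is a stereocentre carrying the carbonyl group. On geometries from B3LYP-D3(BJ)/def2-SVP throughout: electronic energies in the gas phase, with barriers from the complex of the two partners. The two molecules first bind to a complex that lies 4.4 kcal/mol below them at M06-2X/def2-TZVP; from the separated molecules the saddle point stands at 5.4 kcal/mol: the barriers here count from the complex, where the climb starts. -1.1 kcal/mol: by so much this step's barrier moves from M06-2X/def2-TZVP, 9.8 kcal/mol, to ωB97M-V/def2-TZVP, 8.7 kcal/mol. Eight of ten of the 667 steps of its class computed alike show a move between -1.5 kcal/mol and -0.3 kcal/mol, with a median of -0.9 kcal/mol: this step lies inside that span. For a next step of this class computed alike: add the class's median to the barrier at M06-2X/def2-TZVP and allow for 0.6 kcal/mol: in eight of ten or more of these steps the sum lay that near the barrier at ωB97M-V/def2-TZVP. For this step the sum is 8.9 kcal/mol and the barrier at ωB97M-V/def2-TZVP 8.7 kcal/mol: 0.2 kcal/mol apart, within the allowance; with nothing added the two barriers lie 1.1 kcal/mol apart; this step is one of the 667 steps counted.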